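`FC(F)(F)[C@@H:9]([CH:6]=[CH2:2])[O:5][C:1]#[N:8]`

N8-C2 has to be made and O5-C9 has to be broken in `FC(F)(F)[C@@H:9]([CH:6]=[CH2:2])[O:5][C:1]#[N:8]>>FC(F)(F)/[CH:9]=[CH:6]\[CH2:2][N:8]=[C:1]=[O:5]`. The step drawn here, read from left to right, is a [3,3]-sigmatropic rearrangement of an allylic cyanate or thiocyanate to an isocyanate or isothiocyanate.

The reactant is `[CH2:2]=[CH:6][C@@H:9]([O:5][C:1]#[N:8])C(F)(F)F`, and it reads easily along its chain. C2 is a methylene end, joined by a double bond to C6, which carries one hydrogen. C6 is joined by a single bond to C9, the one stereocentre of the molecule. C9 bears a hydrogen, a trifluoromethyl group and O5. O5 carries the cyano group, with C1 bonded to O5 by a single bond and to N8 by a triple bond. Counted from C2, the chain runs through C6, C9, O5 and C1 to N8, so the two atoms that have to bond stand at its two ends.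

Reactant and product are isomers: one molecule goes in, one comes out, and neither structure carries a formal charge. Besides the bond made and the bond broken, four bonds change their order. C1-O5 rises to a double bond. N8-C1 goes from a triple bond to a double bond. C9-C6 rises to a double bond, and C6-C2 drops to a single bond. At the saddle point the reacting atoms C2, C6, C9, O5, C1 and N8 form a ring of six atoms.

The product is `[O:5]=[C:1]=[N:8][CH2:2]/[CH:6]=[CH:9]\C(F)(F)F`. C2 now bears the isocyanate nitrogen N8, and C9 is an alkene carbon with its hydrogen and its trifluoromethyl group, drawn with that group and C2 on the same side of the new double bond.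

Electronic energies in the gas phase, barriers from the reactant at its lowest located minimum; both levels on geometries from B3LYP-D3(BJ)/def2-SVP. -2.4 kcal/mol: by so much this step's barrier moves from B3LYP/def2-SVP, 18.0 kcal/mol, to B3LYP-D3(BJ)/def2-SVP, 15.6 kcal/mol. The 165 steps of its class computed alike show -1.8 kcal/mol in the median for that change, eight of ten between -2.7 kcal/mol and -0.8 kcal/mol: this step lies inside that span. In eight of ten or more of these steps the class's median, added to the barrier at B3LYP/def2-SVP, gave the barrier at B3LYP-D3(BJ)/def2-SVP to within 1.0 kcal/mol: on a next step of the class computed alike allow for that much. Tried on this step: 16.2 kcal/mol expected, 15.6 kcal/mol found at B3LYP-D3(BJ)/def2-SVP: off by 0.6 kcal/mol, inside the allowance.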